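In `FC(F)(F)[C:2]([CH:1]=[CH2:3])=[O:9].C1C[CH:8]=[CH:6]1>>FC(F)(F)[C:2]1=[CH:1][CH2:3][C@@H:6]2CC[C@@H:8]2[O:9]1` the bonds to make are C3-C6 and O9-C8, and the bonds to rework are C1-C2, C3-C1, C2-O9 and C6-C8. The step drawn here, read from left to right, is a hetero-Diels-Alder reaction of a heterodiene with an alkene. The heterodiene is `[CH2:3]=[CH:1][C:2](=[O:9])C(F)(F)F`, trifluoromethyl vinyl ketone, and its reacting chain runs O9, C2, C1, C3. O9 is the carbonyl oxygen. C2 is the carbonyl carbon and bears the trifluoromethyl group, the one substituent on the chain. C1 carries one hydrogen, and C3 is the methylene end. The alkene is `[CH:8]1=[CH:6]CC1`, cyclobutene, a ring of four carbons with its double bond between C6 and C8. C6 and C8 each carry one hydrogen and nothing beyond the ring, and the other two ring atoms are methylene groups. Now the changes, bond by bond. C3-C6 forms, joining the methylene end of the heterodiene to one alkene carbon. O9-C8 forms, joining the carbonyl oxygen to the other alkene carbon. C3-C1 drops to a single bond. C1-C2 rises to a double bond. C2-O9 drops to a single bond. C6-C8 drops to a single bond. The transition state is exo, and its reacting atoms form a ring of six atoms. The product is `FC(F)(F)[C:2]1=[CH:1][CH2:3][C@@H:6]2CC[C@@H:8]2[O:9]1`. Its new ring holds O9, C2, C1, C3, C6 and C8, and it shares the C6-C8 edge with the four-membered ring. C2 now bears the trifluoromethyl group, a ring double bond and the ring oxygen, and C3 is a ring methylene. Barriers from the separated molecules, in electronic energy, in the gas phase, on geometries optimised at B3LYP-D3(BJ)/def2-SVP. The barrier of this step: 9.9 kcal/mol at B3LYP-D3(BJ)/def2-SVP; 16.5 kcal/mol at ωB97M-V/def2-TZVP; the move, +6.6 kcal/mol. That move has a median of +7.1 kcal/mol in its class (153 steps computed alike) and runs from +6.2 kcal/mol to +8.0 kcal/mol in eight of ten: this step lies inside that span. A next step of this class computed alike: its barrier at B3LYP-D3(BJ)/def2-SVP plus the class's median, give or take 0.9 kcal/mol, is what to expect at ωB97M-V/def2-TZVP: it held in eight of ten or more of these steps. Held against this step: the sum, 17.0 kcal/mol, lies 0.5 kcal/mol from the barrier at ωB97M-V/def2-TZVP, 16.5 kcal/mol: inside the allowance.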